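I start from the drawing, and the step as drawn is `c1ccc([C:10]([CH:6]=[C:4]=[O:7])=[O:1])cc1.C[C:3]#[CH:5]>>C[c:3]1[o:1][c:10](-c2ccccc2)[cH:6][c:4](=[O:7])[cH:5]1`

Two bonds have to be made: O1-C3 and C4-C5. Nothing has to break outright. O1 is the ketone oxygen on C10. C3 is the alkyne carbon that carries the methyl group. C4 is the ketene carbon that bears O7, and C5 is the alkyne carbon that carries a hydrogen. I walk round the new ring: O1, C3, C5, C4, C6, C10, and back to O1. The product holds a six-membered ring. Now the bonds inside that ring. O1-C10 drops to a single bond. C10-C6 rises to a double bond. C6-C4 drops to a single bond. C3 and C5 are joined by a triple bond in the alkyne, and that bond drops to a double bond in the product ring. O7 stays on C4, and the phenyl group stays on C10.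

As drawn, from left to right, this step is a [4+2] cycloaddition of an alpha-oxoketene with an alkyne to a 4H-pyran-4-one.

I have three questions. How high is the barrier of this step? From which starting point do I count it? How far does the number move when I keep the structures and change the method? I take them one at a time.

The first question needs an energy, so I fix the convention now. What follows is electronic energy at ωB97M-V/def2-TZVP on geometries from B3LYP-D3(BJ)/def2-SVP in the gas phase wherever nothing else is named, with each barrier counted from the separated molecules.

For this saddle point I write down a barrier in electronic energy above the separated molecules at ωB97M-V/def2-TZVP//B3LYP-D3(BJ)/def2-SVP in the gas phase that comes to 20.0 kcal/mol.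

On to the starting point. The two molecules can also meet in a complex, and that complex is a zero of its own. Counted from there, the same saddle point has a barrier in electronic energy above the complex of the two partners at ωB97M-V/def2-TZVP//B3LYP-D3(BJ)/def2-SVP in the gas phase that comes to 23.8 kcal/mol.

How far apart do the two zeros lie at the level that gave the structures? Counted from the complex of the two partners the barrier in electronic energy at B3LYP-D3(BJ)/def2-SVP in the gas phase is 5.5 kcal/mol higher than counted from the separated molecules. Keep basis-set superposition in mind: with a double-zeta basis, partners that sit close use each other's basis functions, so the complex and the saddle point both come out a few kcal/mol too low relative to the separated molecules.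

Now the method. I hold the structures fixed and swap only the energy calculation. Keeping the structures of the saddle point and of the minima on both sides as B3LYP-D3(BJ)/def2-SVP gave them, the barrier in electronic energy above the separated molecules in the gas phase is 12.3 kcal/mol at B3LYP-D3(BJ)/def2-SVP, 15.6 kcal/mol at B3LYP-D3(BJ)/def2-TZVP, 19.6 kcal/mol at M06-2X/6-311+G(d,p), 14.1 kcal/mol at PBE0-D3(BJ)/def2-TZVP and 20.0 kcal/mol at ωB97M-V/def2-TZVP.

Each shift starts from the level that gave the structures, and I go through them in turn. In electronic energy in the gas phase, the change from B3LYP-D3(BJ)/def2-SVP to B3LYP-D3(BJ)/def2-TZVP//B3LYP-D3(BJ)/def2-SVP raises the barrier, counted from the separated molecules, by 3.3 kcal/mol. Next, in electronic energy in the gas phase, the change from B3LYP-D3(BJ)/def2-SVP to M06-2X/6-311+G(d,p)//B3LYP-D3(BJ)/def2-SVP raises the barrier, counted from the separated molecules, by 7.3 kcal/mol. And in electronic energy in the gas phase, the change from B3LYP-D3(BJ)/def2-SVP to PBE0-D3(BJ)/def2-TZVP//B3LYP-D3(BJ)/def2-SVP raises the barrier, counted from the separated molecules, by 1.8 kcal/mol.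

One thing remains: where does the step lead?

The path has a reaction energy of -53.7 kcal/mol in electronic energy between the minima at the two ends of the path at ωB97M-V/def2-TZVP//B3LYP-D3(BJ)/def2-SVP in the gas phase.

It also has a reaction energy of -58.1 kcal/mol in electronic energy between the minima at the two ends of the path at B3LYP-D3(BJ)/def2-SVP in the gas phase.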